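`C/[CH:8]=[C:4](/C)N.N[CH:6]=O`

C4-H6 and C8-C6 have to be made and C6-H6 has to be broken in `C/[CH:8]=[C:4](/C)N.N[CH:6]=O>>C[C@@H:8]([C:6](N)=O)[C@H:4](C)N`. What changes in this step is this: a carbon-carbon bond forms, a carbon-hydrogen bond forms, a carbon-hydrogen bond breaks and a carbon-carbon double bond becomes a single bond; the class of this step holds steps that start from two molecules, taken from a public data set and computed anew, that share one pattern of such changes with it. In the steps of one class the same bonds change and the same ones share an atom; the members have at most 10 non-hydrogen atoms. One molecule is the enamine `C/[CH:8]=[C:4](/C)N`. Its C4 carries a methyl group and an unsubstituted amino group, its C8 carries a methyl group and one hydrogen, and the two methyl groups lie trans across the double bond. The other molecule is formamide, `N[CH:6]=O`, whose carbon C6 carries H6, the carbonyl oxygen and an unsubstituted amino group. H6 is the formyl hydrogen, and it passes from C6 to C4. C6 itself becomes attached to C8, and C4-C8 drops to a single bond. At the saddle point, C4, C8, C6 and H6 form a ring of four atoms. The product is `C[C@H:4](N)[C@@H:8](C)[C:6](N)=O`. Its new carbon skeleton runs through C8-C6: C6 is now the carbonyl carbon of a primary amide, C8 is a stereocentre bearing that amide carbon, and C4 is a stereocentre bearing the former H6 beside its amino group. Both barriers are electronic energies in the gas phase, counted from the separated molecules, on geometries from B3LYP-D3(BJ)/def2-SVP. -1.8 kcal/mol: by so much this step's barrier moves from M06-2X/def2-TZVP, 53.2 kcal/mol, to ωB97M-V/def2-TZVP, 51.4 kcal/mol. Among the 86 steps of its class computed alike the median move is -0.3 kcal/mol; between -1.8 kcal/mol and +0.8 kcal/mol lie eight of ten: this step lies at the lower edge of that span. The class's median move is small, -0.3 kcal/mol, so it is the allowance that counts; take the barrier at M06-2X/def2-TZVP of a next step computed alike and add the median of its class; the barrier at ωB97M-V/def2-TZVP should lie within 1.5 kcal/mol of that: eight of ten or more of the counted steps lay inside. This step's own barriers, 53.2 kcal/mol at M06-2X/def2-TZVP and 51.4 kcal/mol at ωB97M-V/def2-TZVP, differ by 1.8 kcal/mol; with the median added the sum reads 52.9 kcal/mol and misses by 1.5 kcal/mol: within the allowance. This step is itself among the 86 steps counted.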